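Start from the bonds between the labelled atoms in `CCO[C:2]1=[CH:9][C@@:3](C)([C:8](=O)OC)[CH:6]=[CH:4]1>>CCO[C:2]1=[CH:4][C@H:6]([C:8](=O)OC)[C:3](C)=[CH:9]1`. C8-C6 forms. C8-C3 breaks. Now take the left side. It is a five-membered carbon ring with two double bonds, one between C2 and C9, the other between C6 and C4. Walking round the ring, the atoms run C2, C9, C3, C6, C4 and back to C2. C3 is the one ring carbon with four single bonds: it holds a methyl group and C8, the carbonyl carbon of a methyl ester, and its ring neighbours are C9 and C6. C2 carries an ethoxy group, and C9, C6 and C4 carry one hydrogen each. The right side is again a five-membered carbon ring with two double bonds, but they now lie between C2 and C4 and between C3 and C9. The ring carbon with four single bonds is now C6, which holds the ester group and its hydrogen.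

As drawn, from left to right, this step is a [1,5]-sigmatropic shift of an acyl group around a cyclopentadiene ring.

C3 and C6 are direct neighbours in the ring and stay bonded on both sides, so C8 ends up one ring atom along. The ester group travels whole: C8 keeps its carbonyl oxygen and its methoxy group. The methyl group stays on C3, the ethoxy group stays on C2, and no hydrogen changes its carbon, so the two structures are isomers. The double bonds change places in the ring as drawn. C3-C9 rises to a double bond and C4-C2 rises to a double bond, while C6-C4 drops to a single bond and C2-C9 drops to a single bond.

Now the surroundings of the reacting atoms. C3, the atom that gives up C8, bears the methyl group and sits beside C9. C6, the atom that receives C8, bears a hydrogen and sits beside C4. C9 and C4 are both bonded to C2, so the ethoxy carbon stands two ring bonds from C3 and two ring bonds from C6. The drawn stereocentre is C3 on the left and C6 on the right.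

How far a bond has come means the share that it has made of its change in Wiberg bond order between the path's two ends; energies are electronic, at B3LYP-D3(BJ)/def2-SVP, in the gas phase, counted from the minimum at the reactant end of the path. 25.6 kcal/mol is the barrier, -7.2 kcal/mol the reaction energy. At the saddle point C8-C6 measures 1.92 Å (bond order 0.41) and C8-C3 measures 1.91 Å (bond order 0.43). The 184 steps of its class, computed alike, have a median of 49% for how far the two forming and breaking bonds have come at the saddle point, and eight of ten lie between 48% and 52%; here it is 48% on the mean: this step lies at the lower edge of that span, within a point of its end. Of these steps the half with a reaction energy of -2.7 kcal/mol or under has its saddle points at a median of 49%, the other half at 50%: within a point of each other: in this class the two halves do not part; this step is of the half with the lower reaction energies. Over 167 classes computed alike the classes' saddle points lie at a median of 26% in the most downhill third of the classes, by their median reaction energies (-107.9 kcal/mol to -35.0 kcal/mol), of 39% in the middle third and of 51% in the third at the uphill end (-7.8 kcal/mol to +38.4 kcal/mol); this step's class, at -2.7 kcal/mol, stands in the last third; for related steps textbooks know this direction, the more downhill the earlier the saddle point, as the Hammond postulate. A next step of this step's class has 3 points to allow for around the class's median: eight of ten or more of its steps keep within that.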